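On seeing the two structures, the forecaster thought the electronic match poor. Before weighing that thought, a sceptic asks what exactly is drawn. The step is `FC(F)(F)/[CH:1]=[CH:6]/[CH:2]=[CH2:4].O=C1OCC[C:7]1=[CH2:9]>>O=C1OCC[C@:7]12[C@@H:1](C(F)(F)F)[CH:6]=[CH:2][CH2:4][CH2:9]2`. The step drawn here, read from left to right, is a Diels-Alder reaction. Partner A is `[CH2:4]=[CH:2]/[CH:6]=[CH:1]/C(F)(F)F`, which bears C1, C2, C4 and C6, and partner B is `[CH2:9]=[C:7]1CCOC1=O`, which bears C7 and C9.

What can be read off the drawing? In partner A, C1 bears the trifluoromethyl group and is double-bonded to C6; C6 is joined to C2, and C2 is double-bonded to the methylene end, C4. In partner B, C7 stands in a five-membered lactone ring, next to the carbonyl carbon, and carries C9 as an exocyclic methylene. The new bonds are C4-C9 and C1-C7. They close a six-membered ring that shares C7 with the lactone ring, so C7 becomes a spiro centre. In the product, C2-C6 rises to a double bond, while C6-C1, C4-C2 and C9-C7 each drop to a single bond.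

What would someone with only these structures say about the height of the barrier? The forecaster reasoned that the trifluoromethyl group would make partner A a weaker donor. It reasoned that the conjugated ester carbonyl would drain electron density from C9. The forecaster argued that two electron-poor partners should react sluggishly. The forecaster assumed that the new quaternary spiro carbon at C7 would add to the barrier. It concluded that the barrier should sit clearly above that of an unsubstituted diene with the same dienophile.

And the geometry of the transition state? The forecaster reasoned that C4-C9 would be fairly short, since it would join two unsubstituted ends with C9 polarised by the carbonyl. C1-C7 should stay much longer, since it would join the carbon bearing the trifluoromethyl group to the substituted alpha carbon of the lactone. The forecaster judged that one side developed and the other barely begun would make a central transition state overall.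

Each of those claims now needs a number, and the distances are the plainest place to start. How long is the first of the two forming bonds? The optimised structure has C4-C9 at 2.06 Å at the transition state. The forecast of 2.15 Å for C4-C9 proved 0.09 Å too long, which counts as a hit. What of the second? The calculation places C1-C7 at 2.55 Å. The forecast of 2.65 Å for C1-C7 proved 0.10 Å too long, which counts as a hit. A distance means little without a yardstick, and the finished ring supplies one: C4-C9 at 1.54 Å at the product end of the path and C1-C7 at 1.57 Å.

How much bonding do those distances carry? Bond orders are Wiberg bond orders in the IAO basis and charges are IAO charges, at B3LYP-D3(BJ)/def2-SVP. The bond order of C4-C9 at the transition state, 0.46, is larger than that of C1-C7, 0.24. The bonds already present must be checked as well, and the computed structure has a bond order of 1.36 for C2-C6 at the transition state, a bond order of 1.45 for C4-C2 and a bond order of 1.54 for C6-C1. On partner B the exocyclic bond carries a bond order of 1.45 for C9-C7.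

Does the path pass through any intermediate? Along the path the bonds change in one stage. How far has each forming bond come by the saddle point? C4-C9 has made 46% of its change in bond order at the transition state, and C1-C7 has made 25% of its change in bond order. The same structure has a synchronicity of 0.72 at the transition state. On average the two forming bonds stand at 36% of their change in bond order at the transition state. The blind forecast that the transition state would be central does not hold: the transition state is early.

Has charge passed between the partners by then? Partner A has given up 0.03 e of charge at the transition state, and partner B has taken up 0.03 e of charge at the transition state.

Only the energies remain, and they must first be given their terms. Unless something else is named, barriers are counted from the separated molecules and given in electronic energy, in the gas phase, at ωB97M-V/def2-TZVP//B3LYP-D3(BJ)/def2-SVP. The drawn change as a whole comes with a -47.6 kcal/mol reaction energy at ωB97M-V/def2-TZVP//B3LYP-D3(BJ)/def2-SVP in the gas phase, in electronic energy, between the separate, relaxed molecules of the two sides. What does the climb consist of? The 19.0 kcal/mol of electronic energy to distort partner A, the 12.4 kcal/mol of electronic energy to distort partner B and the electronic interaction energy of -20.9 kcal/mol between them add up to the barrier of 10.5 kcal/mol in electronic energy above the separated molecules at B3LYP-D3(BJ)/def2-SVP in the gas phase. Does a surrounding medium alter that climb? The barrier, counted from the separated molecules, moves by 0.7 kcal/mol on the way from the gas phase into the SMD (solvation model based on density) continuum model of toluene, at B3LYP-D3(BJ)/def2-SVP, in electronic energy: the two values count as about the same. The barrier, counted from the separated molecules, moves by 0.5 kcal/mol on the way from the gas phase into the SMD (solvation model based on density) continuum model of acetonitrile, at B3LYP-D3(BJ)/def2-SVP, in electronic energy: the two values count as about the same. How much depends on the choice of method? Keeping the structures of the saddle point and of the minima on both sides as B3LYP-D3(BJ)/def2-SVP gave them, the barrier in electronic energy above the separated molecules in the gas phase is 10.5 kcal/mol at B3LYP-D3(BJ)/def2-SVP, 16.4 kcal/mol at B3LYP-D3(BJ)/def2-TZVP, 15.6 kcal/mol at M06-2X/6-311+G(d,p), 9.3 kcal/mol at PBE0-D3(BJ)/def2-SVP and 18.9 kcal/mol at ωB97M-V/def2-TZVP. The blind forecast of 25.0 kcal/mol for the barrier in electronic energy above the separated molecules at ωB97M-V/def2-TZVP//B3LYP-D3(BJ)/def2-SVP in the gas phase proved 6.1 kcal/mol too high.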